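Which bonds change between these two molecules, and what barrier comes with the step?

Start with the drawing: `OC[c:11]1[n:6][n:2][cH:9][n:10][n:1]1.[CH:3]#[CH:5]>>OC[C@:11]12[N:6]=[N:2][C@H:9]([N:10]=[N:1]1)[CH:5]=[CH:3]2`. The two reacting ring carbons are C11, which carries a hydroxymethyl group, and C9, which carries a hydrogen; N1 and N6 are the ring neighbours of C11, and N2 and N10 those of C9. The step drawn here, read from left to right, is a Diels-Alder reaction of an azine with an alkyne.

The azine is a six-membered ring of two carbons and four nitrogens, with C11 and C9 opposite each other. The alkyne is acetylene, whose C3 and C5 each bear one hydrogen. Two bonds form: C11-C3 and C9-C5. C3-C5 is a triple bond in the alkyne and a double bond in the product. In the product, C11-N1, C11-N6, N10-C9 and N2-C9 are drawn as single bonds, while N1-N10 and N6-N2 are drawn as double bonds. C11 and C9 are now bridgeheads of a bicyclic product, linked by three bridges of two atoms each: C3-C5, N1-N10 and N6-N2.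

The zero of every barrier is the separated molecules; no structure was relaxed in a solvent model: each such model acts on the gas-phase geometries as they are; the barriers told here are electronic energies, all at B3LYP-D3(BJ)/def2-SVP. This step has a barrier of 11.8 kcal/mol in a conductor-like polarizable continuum model of acetonitrile and one of 13.3 kcal/mol in the SMD (solvation model based on density) continuum model of acetonitrile, and the shift is +1.5 kcal/mol. With 57 steps of this class counted, the shifts centre on a median of +2.0 kcal/mol, with eight of ten inside +1.4 kcal/mol to +2.5 kcal/mol; this step belongs to those counted and lies within that span. If a further step of this class is in question, to get the barrier in the SMD model of acetonitrile, add 2.0 kcal/mol to the one in the conductor-like model of acetonitrile; the margin on that is 0.6 kcal/mol, the farthest that the span runs from its median; such a margin leaves each model's own error aside. On the present step 11.8 kcal/mol plus 2.0 kcal/mol comes out at 13.8 kcal/mol, while the SMD model of acetonitrile gives 13.3 kcal/mol; the gap, 0.5 kcal/mol, lies inside the margin; had nothing been added, 1.5 kcal/mol would lie between the two.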